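`C[C:8]#[N+:9][CH2-:1].C1[CH:5]=[CH:3]1`

A methyl group sits on C8, two hydrogens on C1, and one hydrogen each on C3 and C5 in `C[C:8]#[N+:9][CH2-:1].C1[CH:5]=[CH:3]1>>C[C:8]1=[N:9][CH2:1][C@@H:3]2C[C@H:5]12`. As drawn, from left to right, this step is a 1,3-dipolar cycloaddition of a nitrile ylide to an alkene.

What are the two molecules on the left? `[CH2-:1][N+:9]#[C:8]C` is the nitrile ylide, a chain of C8, N9 and C1 with a formal positive charge on N9 and a formal negative charge on C1. `[CH:3]1=[CH:5]C1` is cyclopropene, a three-membered ring of carbon. Its double bond is C5-C3, and a methylene carbon bridges those two atoms.

What stands on the right? `C[C:8]1=[N:9][CH2:1][C@@H:3]2C[C@H:5]12` is one neutral molecule with two fused rings, a five-membered ring holding the nitrogen and a three-membered ring of carbon. C3 and C5 are the atoms that the two rings share.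

Which bonds change? C8-C5 forms and C1-C3 forms, and these two new bonds close the new ring. No pair of bonded atoms comes apart. C5-C3 drops to a single bond. C8 and N9 share a triple bond on the left and a double bond on the right, and the formal charges are gone.

Each reaction energy is taken between the separate, relaxed molecules of the two sides; the two levels differ in how the energy is computed, not in the structures: the geometries are those of B3LYP-D3(BJ)/def2-SVP; electronic energies in the gas phase are used throughout.

For this step the calculation gives a reaction energy of -98.9 kcal/mol at B3LYP-D3(BJ)/def2-SVP and of -105.5 kcal/mol at ωB97M-V/def2-TZVP; the shift is -6.6 kcal/mol.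

Within the class, over 262 counted steps, the median shift is -6.6 kcal/mol and eight of ten fall between -7.9 kcal/mol and -5.8 kcal/mol; among those counted, this step lies inside that span.

On a further step of the class, take 6.6 kcal/mol off the value at B3LYP-D3(BJ)/def2-SVP, and the result estimates that step's reaction energy at ωB97M-V/def2-TZVP; 1.3 kcal/mol is the margin, that span's farthest reach from its median; it is the shift's spread that the margin measures: how near either level comes to the true value is another matter.

On this step -98.9 kcal/mol less 6.6 kcal/mol gives -105.5 kcal/mol, which is the value computed at ωB97M-V/def2-TZVP to the tenth.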